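The bonds to break carry the labels of `C[C@H:3]1[CH:4]=[CH:5][CH2:9][N:8]=[N:6]1>>C/[CH:3]=[CH:4]\[CH:5]=[CH2:9].[N:8]#[N:6]`: C3-N6 and C9-N8, with no new link made between atoms that were unbonded in the reactant. As drawn, from left to right, this step is a retro-Diels-Alder loss of dinitrogen from a 3,6-dihydropyridazine to a diene. The reactant `C[C@H:3]1[CH:4]=[CH:5][CH2:9][N:8]=[N:6]1` is a six-membered ring holding two adjacent nitrogen atoms and one methyl group. N6 and N8 share a double bond, with N6 attached to C3 and N8 attached to C9, while C4-C5 is the double bond between ring carbons. C3 is a stereocentre carrying the methyl group and one hydrogen; C9 is a methylene carbon. The product side holds two molecules. One is dinitrogen `[N:8]#[N:6]`, in which N8-N6 rises to a triple bond. The other is the open-chain diene `[CH2:9]=[CH:5]/[CH:4]=[CH:3]\C`: C3-C4 and C5-C9 each rise to a double bond, and C4-C5 drops to a single bond. As drawn, the methyl group and C5 stand on the same side of C3-C4. Reaction energies are differences between the separate, relaxed molecules of the two sides; the geometries come from B3LYP-D3(BJ)/def2-SVP and stay the same at both levels; all energies are electronic energies in the gas phase. This step's reaction energy is -37.7 kcal/mol at B3LYP/def2-SVP and -33.0 kcal/mol at B3LYP-D3(BJ)/def2-SVP, a shift of +4.7 kcal/mol. In this class, with 345 steps counted, shifts run from +3.3 kcal/mol to +5.6 kcal/mol in eight cases of ten, with a median of +3.9 kcal/mol; among those counted, this step lies inside that span. For a further step of this class, add 3.9 kcal/mol to its reaction energy at B3LYP/def2-SVP to estimate the one at B3LYP-D3(BJ)/def2-SVP, allowing 1.7 kcal/mol (how far the span above reaches from its median); it is the shift's spread that the margin measures: how near either level comes to the true value is another matter. This step by the rule: -37.7 kcal/mol plus 3.9 kcal/mol comes to -33.8 kcal/mol, against -33.0 kcal/mol at B3LYP-D3(BJ)/def2-SVP, a gap of 0.8 kcal/mol, inside the margin.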